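`C[N:9]([CH2:7][CH:6]=[CH2:4])[C:3]([N+](=O)[O-])=[CH2:8]`

I start with the bonds. One bond has to be made, C8-C4. One bond has to be given up, N9-C7. I write the reactant with its labels, `C[N:9]([CH2:7][CH:6]=[CH2:4])[C:3]([N+](=O)[O-])=[CH2:8]`, and the product beside it, `C/[N:9]=[C:3](/[N+](=O)[O-])[CH2:8][CH2:4][CH:6]=[CH2:7]`.

I read the connections in the reactant. N9 carries a methyl group, the allyl carbon C7 and the vinyl carbon C3. C3 bears the nitro group and is double-bonded to the methylene end C8. On the allyl side C7 is attached to C6, and C6 is double-bonded to the terminal carbon C4.

Now the product. C8 is attached to C4, and N9 has let go of C7. The double bonds have moved. C3-N9 rises to a double bond. C7-C6 rises to a double bond. C8-C3 drops to a single bond. C6-C4 drops to a single bond. I count the atoms involved: N9, C7, C6, C4, C8, C3. At the transition state the reacting atoms form a ring of six atoms, and the optimised structure has it as a boat.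

My questions are these. Where on the path does the transition state lie? Do the forming bond and the breaking bond change together, or one after the other? How high is the barrier?

Two conventions before I go on. For the energies, what follows is electronic energy at B3LYP-D3(BJ)/def2-SVP in the gas phase wherever nothing else is named, with each barrier counted from the minimum at the reactant end of the path. For the bonds, the bond orders are of Wiberg's kind, in the IAO basis.

I walk the path from the reactant end. I watch two distances, the gap from C8 to C4 and the link from N9 to C7. Near the start of the stretch, 3% into the stretch of the path in which the bonds change, the electronic energy at B3LYP-D3(BJ)/def2-SVP in the gas phase stands at 17.0 kcal/mol above the minimum at the reactant end of the path; C8-C4 is 2.75 Å long (bond order 0.03), N9-C7 is 1.57 Å long (0.90).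

Next I want the top. Where is it? In the calculation the transition state comes at 48% of the stretch of the path in which the bonds change. I also ask how that position is to be judged, and judged by how far the bond changes have come, the transition state is central.

How high is it there? The path's own summit is a barrier of 37.4 kcal/mol in electronic energy above the minimum at the reactant end of the path at B3LYP-D3(BJ)/def2-SVP in the gas phase. A second evaluation on the same geometry yields a barrier of 41.6 kcal/mol in electronic energy above the minimum at the reactant end of the path at ωB97M-V/def2-TZVP//B3LYP-D3(BJ)/def2-SVP in the gas phase.

Now I turn to the product side. I keep my eye on the same two pairs of atoms, and on the energy. Close to the end of the stretch, 98% into the stretch of the path in which the bonds change, the electronic energy at B3LYP-D3(BJ)/def2-SVP in the gas phase stands at 11.9 kcal/mol above the minimum at the reactant end of the path; C8-C4 is 1.70 Å long (bond order 0.89), N9-C7 is 2.60 Å long (0.03).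

One question is still open. Which of the two bonds changes ahead of the other? I take each bond on its own and ask where its change has its midpoint. For the breaking bond, N9-C7 reaches half of its change at 40% of the stretch of the path in which the bonds change. For the forming bond, C8-C4 reaches half of its change at 59% of that stretch. I also want to know whether the changes come in separate phases, and the computed path shows that along the path the bonds change in one stage. As for the sequence, along the path C8-C4 lags behind N9-C7.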